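How high is the barrier of the step `C[C@@:1]1(C2CCCC2)[CH2:4][CH:5]=[N:3]1>>C/[C:1](C1CCCC1)=[N:3]\[CH:5]=[CH2:4]`, and on which choices does that number depend? The one bond that breaks is C4-C1, and the drawing shows no bond forming between atoms that were unbonded. C5-N3 drops to a single bond, C4-C5 rises to a double bond, and N3-C1 rises to a double bond. The reactant is a four-membered ring with one nitrogen in it. C1 carries a methyl group and a cyclopentyl group, and both stay on it in the product. The product is an open chain in which C1, N3, C5 and C4 stand in a row, with two double bonds. As drawn, from left to right, this step is a four-electron ring opening of a 1-azetine.

Three questions stand open. How high does the saddle point lie above the reactant? How does that height move from one kind of energy to the next? From which starting point is it counted? One saddle point carries several barriers, each correct for its own definition, so each definition has to be named with its number.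

Here the level is ωB97M-V/def2-TZVP//B3LYP-D3(BJ)/def2-SVP in the gas phase, energies are told in electronic energy and a barrier is measured from the reactant at its lowest located minimum, save where something else is named. The bare electronic energy comes first, and for it the calculation gives a barrier of 37.8 kcal/mol at ωB97M-V/def2-TZVP//B3LYP-D3(BJ)/def2-SVP in the gas phase, in electronic energy, above the reactant at its lowest located minimum. The zero-point energy is the next term, and with it the saddle point stands at a barrier of 35.9 kcal/mol at ωB97M-V/def2-TZVP//B3LYP-D3(BJ)/def2-SVP in the gas phase, in electronic energy with zero-point energy, above the reactant at its lowest located minimum. The enthalpy of activation is the difference in enthalpy between the saddle point and the reactant, the heat taken up at constant pressure on the way from one to the other. For this kind of energy the step has a barrier of 36.0 kcal/mol at ωB97M-V/def2-TZVP//B3LYP-D3(BJ)/def2-SVP in the gas phase, in enthalpy, above the reactant at its lowest located minimum. Free energy is the next kind, and here the computed result is a barrier of 35.6 kcal/mol at ωB97M-V/def2-TZVP//B3LYP-D3(BJ)/def2-SVP in the gas phase, in free energy (harmonic, 1 atm), above the reactant at its lowest located minimum. As a shift, going from electronic energy to free energy (harmonic, 1 atm) at B3LYP-D3(BJ)/def2-SVP in the gas phase lowers the barrier, counted from the reactant at its lowest located minimum, by 2.2 kcal/mol. The treatment of the low modes is a further choice, and it brings a barrier of 35.7 kcal/mol at ωB97M-V/def2-TZVP//B3LYP-D3(BJ)/def2-SVP in the gas phase, in free energy (low modes after Grimme, 1 atm), above the reactant at its lowest located minimum. The standard state remains, and with the harmonic treatment the step shows a barrier of 35.6 kcal/mol at ωB97M-V/def2-TZVP//B3LYP-D3(BJ)/def2-SVP in the gas phase, in free energy (harmonic, 1 M), above the reactant at its lowest located minimum. The other treatment of the low modes gives a barrier of 35.7 kcal/mol at ωB97M-V/def2-TZVP//B3LYP-D3(BJ)/def2-SVP in the gas phase, in free energy (low modes after Grimme, 1 M), above the reactant at its lowest located minimum.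

From where is the count made? The barriers so far start from the zero named above. The minimum at the reactant end of the path is a starting point of its own, and from it the climb comes out as a barrier of 37.6 kcal/mol at ωB97M-V/def2-TZVP//B3LYP-D3(BJ)/def2-SVP in the gas phase, in electronic energy, above the minimum at the reactant end of the path.

Where does the step lead? The step has a reaction energy of -4.0 kcal/mol at ωB97M-V/def2-TZVP//B3LYP-D3(BJ)/def2-SVP in the gas phase, in electronic energy, between the minima at the two ends of the path. The step shows a reaction energy of -9.4 kcal/mol at B3LYP-D3(BJ)/def2-SVP in the gas phase, in electronic energy, between the minima at the two ends of the path.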